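I start with the drawn molecules and nothing else. Take the phenyl member, `[BH3-:1][NH2+:4]c1ccccc1`. N4 carries the phenyl ring, two hydrogens and B1. B1 carries three hydrogens. I mark a formal plus charge on N4 and a formal minus charge on B1. The partner is the same in all five members: `C/[CH:7]=[N:2]/C`. Its C7 carries a methyl group and a hydrogen, its N2 carries a methyl group, and C7 and N2 are joined by a double bond.

Now the whole step: `c1ccc([NH2+:4][BH3-:1])cc1.C/[CH:7]=[N:2]/C>>c1ccc([NH:4][BH2:1])cc1.C[CH2:7][NH:2]C`. H4 is a hydrogen on nitrogen. H1 is a hydrogen on boron. I write down the changes. H4-N2 forms and H1-C7 forms. H4-N4 breaks and B1-H1 breaks. C7-N2 drops to a single bond. On the right I draw `BNc1ccccc1` and `CCNC`, and the formal charges are gone. Every member makes and breaks these same bonds.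

What varies? Only the group on N4. Five groups sit there: 4-bromophenyl, 3-fluorophenyl, phenyl, 2-fluorophenyl and 4-fluorophenyl. I sort them by the place of the halogen. The phenyl member has none. In the 2-fluorophenyl member, `[BH3-:1][NH2+:4]c1ccccc1F`, fluorine stands on the ring carbon next to the one bearing N4. In the 3-fluorophenyl member, `[BH3-:1][NH2+:4]c1cccc(F)c1`, fluorine stands two ring bonds away from that carbon. In the 4-fluorophenyl member, `[BH3-:1][NH2+:4]c1ccc(F)cc1`, and the 4-bromophenyl member, `[BH3-:1][NH2+:4]c1ccc(Br)cc1`, the halogen stands on the ring carbon opposite. No halogen sits on a reacting atom in any of the five. Each one is attached to the ring that N4 carries.

Before any number, I take up a forecast made from these structures alone. The forecaster reasoned that the hydride half would be the more demanding one. It reasoned that the lone pair of N4 would feed the hydride character of H1 through boron. The forecaster argued that an electron-poor ring would drain N4 and make H1 a poorer hydride. It expected a higher barrier from that. The same ring should make the proton on N4 more acidic, but the forecaster judged that the hydride effect should outweigh this. The forecaster expected that the phenyl member would have the lowest barrier. Fluorine at the para position should give some of its withdrawal back, and the 4-fluorophenyl member should come only slightly above phenyl. The forecaster reasoned that bromine at the para position would withdraw more on balance and that the 4-bromophenyl member would come next. It thought that fluorine at the meta position would withdraw by induction alone and that the 3-fluorophenyl member would stand higher still. The forecaster argued that fluorine at the ortho position would act at the shortest distance and could hold the proton in a weak contact. It expected that the 2-fluorophenyl member would have the highest barrier of the five.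

Now I need energies. Unless something else is named, an energy here is an electronic energy at ωB97M-V/def2-TZVP on geometries from B3LYP-D3(BJ)/def2-SVP in the gas phase, and a barrier is counted from the separated molecules.

The barriers come next. The blind forecast that the barriers would rise in the order the phenyl member, the 4-fluorophenyl member, the 4-bromophenyl member, the 3-fluorophenyl member and the 2-fluorophenyl member does not hold: in rising order of the barrier in electronic energy above the separated molecules at ωB97M-V/def2-TZVP//B3LYP-D3(BJ)/def2-SVP in the gas phase: the 2-fluorophenyl member, 8.0 kcal/mol, and the 3-fluorophenyl member, 8.5 kcal/mol, and the 4-bromophenyl member, 8.6 kcal/mol, about the same; the 4-fluorophenyl member, 9.9 kcal/mol, and the phenyl member, 10.2 kcal/mol, about the same. Across the five I get a range of 2.2 kcal/mol between the lowest and the highest value of the barrier in electronic energy above the separated molecules at ωB97M-V/def2-TZVP//B3LYP-D3(BJ)/def2-SVP in the gas phase in the series. Beside that stands a range of 1.9 kcal/mol between the lowest and the highest value of the barrier in electronic energy above the separated molecules at B3LYP-D3(BJ)/def2-SVP in the gas phase in the series.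

I turn to the other end of the step. What are the reaction energies? In rising order of the reaction energy in electronic energy between the separate, relaxed molecules of the two sides at ωB97M-V/def2-TZVP//B3LYP-D3(BJ)/def2-SVP in the gas phase: the 2-fluorophenyl member, -29.9 kcal/mol, and the 3-fluorophenyl member, -29.9 kcal/mol, and the 4-bromophenyl member, -29.6 kcal/mol, and the 4-fluorophenyl member, -29.1 kcal/mol, and the phenyl member, -28.9 kcal/mol, about the same.

Next I look inside the saddle points, and for that I need a convention. The charges are IAO charges and the bond orders are of Wiberg's kind, in the IAO basis, at B3LYP-D3(BJ)/def2-SVP. I begin with phenyl. On average the four forming and breaking bonds stand at 39% of their change in bond order at the transition state of the phenyl member. At the transition state of the phenyl member, H4-N4 and H4-N2 are about equally far along. H4-N4 is further along than H1-C7 at the transition state of the phenyl member. At the transition state of the phenyl member, B1-H1 and H1-C7 are about equally far along. I put a fluorinated member beside it. On average the four forming and breaking bonds stand at 41% of their change in bond order at the transition state of the 3-fluorophenyl member.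

How evenly do the bonds change? I read a synchronicity of 0.54 at the transition state of the phenyl member and a synchronicity of 0.51 at the transition state of the 3-fluorophenyl member.

Where does each saddle point sit on the path? The transition state of the phenyl member is early, the transition state of the 2-fluorophenyl member is early and the transition state of the 4-fluorophenyl member is early. The transition state of the 3-fluorophenyl member is central, and the transition state of the 4-bromophenyl member is central.

Now the distances, one bond at a time. I take H1-C7. In rising order of the length of H1-C7 at the transition state: the 4-fluorophenyl member, 2.06 Å, and the phenyl member, 2.07 Å, about the same; the 2-fluorophenyl member, 2.11 Å, and the 3-fluorophenyl member, 2.12 Å, and the 4-bromophenyl member, 2.12 Å, about the same.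

Does the H1-C7 distance go with the barrier?

Among the five members, in every pair that differs in both, the lower barrier in electronic energy above the separated molecules at ωB97M-V/def2-TZVP//B3LYP-D3(BJ)/def2-SVP in the gas phase goes with the longer H1-C7 distance at the transition state.

Now H4-N4 gets the same look. The calculation has an H4-N4 distance of 1.55 Å at the transition state of the phenyl member, an H4-N4 distance of 1.56 Å at the transition state of the 4-fluorophenyl member and an H4-N4 distance of 1.59 Å at the transition state of the 2-fluorophenyl member. For the remaining pair I find an H4-N4 distance of 1.61 Å at the transition state of the 3-fluorophenyl member and an H4-N4 distance of 1.61 Å at the transition state of the 4-bromophenyl member.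

Does the H4-N4 distance go with the barrier?

Among the five members, in every pair that differs in both, the lower barrier in electronic energy above the separated molecules at ωB97M-V/def2-TZVP//B3LYP-D3(BJ)/def2-SVP in the gas phase goes with the longer H4-N4 distance at the transition state; in one further pair the barrier differs though that distance does not.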